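How far does the barrier of this one step differ from one level of theory to another?

Begin with what sits on the reacting atoms in the drawing: `CC(=O)[CH:5]=[N+:1]=[N-:2].COC[C:3]#[CH:7]>>COC[C:3]1=[CH:7][N:2]=[N:1][C@H:5]1C(C)=O`. On the left, C5 carries a hydrogen and a carbonyl group, which also bears a methyl group. C5 is double-bonded to N1, and N1 is double-bonded to the terminal N2. In the other molecule, C3 and C7 are the two ends of the triple bond: C7 bears a hydrogen, and C3 bears a methylene group that leads on to a methoxy oxygen. Two bonds form, C5-C3 and N2-C7. C5-N1 drops to a single bond, and C3-C7 stands as a double bond on the right. The product holds a ring of five atoms: C3, C7, N2, N1 and C5.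

As drawn, from left to right, this step is a 1,3-dipolar cycloaddition of a diazo compound to an alkyne.

The saddle point and the minima on both sides were optimised at B3LYP-D3(BJ)/def2-SVP. At the saddle point the reacting atoms form a ring of five atoms, and the carbonyl group on C5 is s-trans, with its oxygen on the side of its bond to C5 away from the double bond C5-N1. Two questions are open. How high is the barrier at the geometry's own level? And what do other levels give on those geometries?

The setting, unless another is named: electronic energy, B3LYP-D3(BJ)/def2-SVP, the gas phase, with a barrier measured from the separated molecules.

For the climb to the saddle point, the calculation finds a barrier that comes to 13.5 kcal/mol in electronic energy above the separated molecules at B3LYP-D3(BJ)/def2-SVP in the gas phase. The step as a whole has a -49.2 kcal/mol reaction energy in electronic energy between the separate, relaxed molecules of the two sides at B3LYP-D3(BJ)/def2-SVP in the gas phase.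

Now keep the geometries and change the level. Each further level is a single point on those geometries, and the names suggest an order: first the part before the slash changes, then the part behind it.

On those geometries, the first single point yields a barrier that comes to 16.6 kcal/mol in electronic energy above the separated molecules at ωB97X-D/def2-SVP//B3LYP-D3(BJ)/def2-SVP in the gas phase. For the whole step, the computed value is a -55.4 kcal/mol reaction energy in electronic energy between the separate, relaxed molecules of the two sides at ωB97X-D/def2-SVP//B3LYP-D3(BJ)/def2-SVP in the gas phase. In electronic energy in the gas phase, the change from B3LYP-D3(BJ)/def2-SVP to ωB97X-D/def2-SVP//B3LYP-D3(BJ)/def2-SVP raises the barrier, counted from the separated molecules, by 3.1 kcal/mol.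

On the same geometries, the last single point yields a barrier that comes to 18.1 kcal/mol in electronic energy above the separated molecules at ωB97X-D/6-311+G(d,p)//B3LYP-D3(BJ)/def2-SVP in the gas phase. The whole step comes out with a -51.2 kcal/mol reaction energy in electronic energy between the separate, relaxed molecules of the two sides at ωB97X-D/6-311+G(d,p)//B3LYP-D3(BJ)/def2-SVP in the gas phase. In electronic energy in the gas phase, the change from B3LYP-D3(BJ)/def2-SVP to ωB97X-D/6-311+G(d,p)//B3LYP-D3(BJ)/def2-SVP raises the barrier, counted from the separated molecules, by 4.6 kcal/mol.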